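`C[C:7](=[NH:4])[CH3:5].C/[CH:1]=[C:2](/C)[NH2:10]`

Start with the bonds. C1-H5 forms and H10-N4 forms. C5-H5 breaks and N10-H10 breaks. That makes two hydrogens on the move between two molecules.

Who carries what? The imine is `C[C:7](=[NH:4])[CH3:5]`. Its methyl carbon C5 holds H5, and its nitrogen N4 is doubly bonded to C7. The enamine is `C/[CH:1]=[C:2](/C)[NH2:10]`. Its nitrogen N10 holds H10, and C1 is doubly bonded to C2. I hand H5 to C1. I hand H10 to N4. Each molecule gives one hydrogen and takes one.

Now the skeletons. C5-C7 rises to a double bond. C7-N4 drops to a single bond. C2-N10 rises to a double bond. C2-C1 drops to a single bond. The imine leaves as the enamine `C=C(C)N`. The enamine leaves as the imine `[H]/N=C(\C)CC`. The two partners swap roles.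

I count the reacting atoms at the saddle point: C1, C2, N10, H10, N4, C7, C5, H5. They form a ring of eight atoms. All geometries here come from B3LYP-D3(BJ)/def2-SVP: the saddle point and the minima on both sides. Every other level is a single point on those geometries.

What is open? How high is the barrier of this double hydrogen transfer? How does the number differ from one level to another? What is the share of the dispersion term?

I need a convention before any energy: barriers are counted from the separated molecules; unless something else is named they are given in electronic energy, in the gas phase, at B3LYP-D3(BJ)/def2-SVP.

I take the dispersion term as my opening item. In the calculation, at B3LYP-D3(BJ)/def2-SVP, in electronic energy, the D3(BJ) dispersion term lowers the barrier, counted from the separated molecules, by 6.6 kcal/mol.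

Next I leave the geometry's own level. Set against B3LYP-D3(BJ)/def2-SVP, M06-2X/def2-TZVP//B3LYP-D3(BJ)/def2-SVP raises the barrier, counted from the separated molecules, by 10.0 kcal/mol, both in electronic energy in the gas phase. Then the remaining level: set against B3LYP-D3(BJ)/def2-SVP, ωB97M-V/def2-TZVP//B3LYP-D3(BJ)/def2-SVP raises the barrier, counted from the separated molecules, by 10.4 kcal/mol, both in electronic energy in the gas phase.

Now the barriers themselves, in the same order of levels. The geometry's own level yields a barrier of 32.2 kcal/mol in electronic energy above the separated molecules at B3LYP-D3(BJ)/def2-SVP in the gas phase. With the dispersion term switched off, on the same geometries, I get a barrier of 38.7 kcal/mol in electronic energy above the separated molecules at B3LYP/def2-SVP//B3LYP-D3(BJ)/def2-SVP in the gas phase. Next on those geometries comes a barrier of 42.2 kcal/mol in electronic energy above the separated molecules at M06-2X/def2-TZVP//B3LYP-D3(BJ)/def2-SVP in the gas phase. The remaining entry is a barrier of 42.6 kcal/mol in electronic energy above the separated molecules at ωB97M-V/def2-TZVP//B3LYP-D3(BJ)/def2-SVP in the gas phase.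

One question is left. Where do the products stand against the reactants? An imine and an enamine sit on each side of the arrow. The computed answer is a 0.8 kcal/mol reaction energy in electronic energy between the separate, relaxed molecules of the two sides at B3LYP-D3(BJ)/def2-SVP in the gas phase. Next stands a 0.9 kcal/mol reaction energy in electronic energy between the separate, relaxed molecules of the two sides at B3LYP/def2-SVP//B3LYP-D3(BJ)/def2-SVP in the gas phase. Then I find a 0.7 kcal/mol reaction energy in electronic energy between the separate, relaxed molecules of the two sides at M06-2X/def2-TZVP//B3LYP-D3(BJ)/def2-SVP in the gas phase. The list closes with a 0.6 kcal/mol reaction energy in electronic energy between the separate, relaxed molecules of the two sides at ωB97M-V/def2-TZVP//B3LYP-D3(BJ)/def2-SVP in the gas phase.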